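Let us begin with what the forecaster had on the board: the structures and the bonds that change. It could see no number from the calculation, and neither can we for the moment. Here is the step as it saw it: `n1c([C@H]2C(C(OCCc3ccccc3)=O)=C(NC(C)=C2C(=O)OC)C)[c:5]([Cl:3])[nH]c1CC.C1CCC[NH:2]1>>CC1=C(C(=O)OC)[C@H](C(C(OCCc2ccccc2)=O)=C(C)N1)c1nc([nH][c:5]1[NH+:2]1CCCC1)CC.[Cl-:3]`. The drawing shows an attack of a neutral amine at a chlorine-bearing heteroaryl carbon.

We read the drawing together. The substrate carries Cl3 on C5, and the pyrrolidine offers N2. The pyrrolidine is a ring of five atoms. C5-N2 forms and C5-Cl3 breaks. Two neutral molecules stand on the left; on the right we have a cation with a positive charge on N2, and a chloride anion.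

The forecaster judged this ring poorly suited to such an attack. It reasoned that no acceptor group sat on the ring to hold negative charge. The forecaster thought the two ester groups too remote to give real help. It expected a single transition state, with nitrogen arriving while chlorine departs. Two neutral molecules would be turning into a charge-separated pair, and the forecaster thought that costly. It also reasoned that bringing two molecules together would add a free energy penalty. The forecaster inferred its barrier from these costs. Poor charge acceptance by the ring should make the transition state late with respect to chloride loss. The forecaster expected C5-Cl3 to be stretched beyond its normal length. It expected C5-N2 to be fairly advanced, since nitrogen would have to push the chloride out.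

Now we turn to the calculation. Both energies and geometries rest on the neural network potential OrbMol v2. Barriers count from the isolated molecules, as gas-phase free energy (298 K, 1 atm, low modes after Grimme), except where stated.

How high is the step? For the reaction as drawn, the computation finds a barrier that comes to 38.0 kcal/mol. The blind guess of 50.0 kcal/mol for the barrier turned out 12.0 kcal/mol too high. The path began from one starting conformer.

Next we look at the saddle point itself, and a word on our quantities comes in here: GFN2-xTB provided the Wiberg bond orders and the charges. The computed structure shows a bond order of 0.45 for C5-N2 at the saddle and a bond order of 0.72 for C5-Cl3. As for the two molecules, the substrate has taken up charge at the saddle point, and the pyrrolidine has given up charge at the transition state.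

That leaves the lengths. For the forming bond, the saddle point shows C5-N2 of length 1.84 Å at the transition state. The forecast of 1.70 Å for C5-N2 proved 0.14 Å too short. On the product side we find C5-N2 measuring 1.44 Å in the path's last minimum.

Now the breaking bond. The reactant side has a C5-Cl3 length of 1.72 Å at the reactant end of the path, and the saddle point has a C5-Cl3 distance of 1.95 Å at the saddle point. The forecast of 2.40 Å for C5-Cl3 ended up 0.45 Å too long. The potential was fitted to ωB97M-V with def2-TZVPD. The energy of the saddle point was lowered by three tenths of a kcal/mol, a shift fitted to DFT on like steps.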